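When `[CH:3]#[N+:5][NH-:2]` adds to `[CH2:1]=[CH:4]C1CC1`, which alkene carbon ends up bonded to which atom?

Good question, and the place to begin is the ring of atoms in which the bonds change. At the transition state that ring has five atoms: C3, N5 and N2 from the first molecule, labelled here as `[CH:3]#[N+:5][NH-:2]`, and C1 and C4 from the second, labelled as `C1CC1[CH:4]=[CH2:1]`. Now look at who is who. C3 carries one hydrogen and a triple bond to N5, N5 bears the formal positive charge, and N2 at the other end bears the formal negative charge. On the alkene, C4 carries the cyclopropyl group and C1 is the methylene end.

Some changes are common to both routes: C1-C4 drops to a single bond and C3-N5 drops to a double bond. Two bonds form on each route, one carbon-carbon bond and one carbon-nitrogen bond. The fork lies in which alkene carbon goes to which partner. On the substituted carbon at nitrogen path, C3-C1 forms and N2-C4 forms, and the product is `[CH:3]1=[N:5][NH:2][C@@H:4](C2CC2)[CH2:1]1`. On the substituted carbon at carbon path, C3-C4 forms and N2-C1 forms, and the product is `C1=NNC[C@@H]1C1CC1`. Both start from the same two molecules, and the drawings alone leave the choice open.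

For what comes next, the charges are IAO charges and the bond orders are of Wiberg's kind, in the IAO basis, at B3LYP-D3(BJ)/def2-SVP. That leaves three things to ask. How long are the forming bonds at each transition state? What barrier does each path have from the shared starting point? And what differs between the two transition states?

Take the lengths, in the order of the two paths above. The optimised structure on the route to `[CH:3]1=[N:5][NH:2][C@@H:4](C2CC2)[CH2:1]1` has C3-C1 at 2.27 Å and N2-C4 at 2.49 Å at the transition state of the substituted carbon at nitrogen path. Its counterpart on the route to `[CH:3]1=[N:5][NH:2][CH2:1][C@@H:4]1C1CC1` has C3-C4 at 2.30 Å and N2-C1 at 2.40 Å at the transition state of the substituted carbon at carbon path.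

Now the energies, and one convention for all of them: barriers are counted from the separated molecules; unless something else is named they are given in electronic energy, in the gas phase, at ωB97M-V/def2-TZVP//B3LYP-D3(BJ)/def2-SVP. With that common zero in place, the calculation reports that from the substituted carbon at carbon path to the substituted carbon at nitrogen path the barrier in electronic energy above the separated molecules at ωB97M-V/def2-TZVP//B3LYP-D3(BJ)/def2-SVP in the gas phase goes down by 1.6 kcal/mol, from 9.8 kcal/mol to 8.2 kcal/mol. Here is the answer to your question: the substituted carbon at nitrogen path is favoured over the substituted carbon at carbon path, of the paths computed.

What about the two products? In the computed energies, the reaction energy in electronic energy between the separate, relaxed molecules of the two sides at ωB97M-V/def2-TZVP//B3LYP-D3(BJ)/def2-SVP in the gas phase on the substituted carbon at carbon path, -66.4 kcal/mol, is higher than that on the substituted carbon at nitrogen path, -68.6 kcal/mol.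

Next, the transition states themselves. Where do they stand between the two sides of the reaction? The transition state is early in both paths. And how do the two new bonds compare on the route that joins C3 to C4? At the transition state of the substituted carbon at carbon path, C3-C4 and N2-C1 are about equally far along.

Then the charges, beginning with the atoms that come from the first molecule. The two paths are about the same in the charge on C3 and the charge on N2, all at the transition state. The alkene carbons are the atoms that change partners, and they deserve a look of their own. The path that joins C4 to N2 carries C1 with a charge of -0.31 e at the transition state of the substituted carbon at nitrogen path and C4 with a charge of -0.11 e. The path that joins C4 to C3 carries C1 with a charge of -0.29 e at the transition state of the substituted carbon at carbon path and C4 with a charge of -0.14 e.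

A second reading of this pair of transition states comes from the method that supplied their geometries: the barrier in electronic energy above the separated molecules at B3LYP-D3(BJ)/def2-SVP in the gas phase on the substituted carbon at nitrogen path, 4.6 kcal/mol, is lower than that on the substituted carbon at carbon path, 6.8 kcal/mol.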